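`Cl[C:5]#[N+:4][O-:9].CO/[CH:2]=[CH:6]/C=O`

The ring to keep in view has five atoms: C5, N4, O9, C6 and C2, in that order around, with C2 closing back onto C5. Three of these atoms come from one molecule and two from the other.

The three-atom partner is `Cl[C:5]#[N+:4][O-:9]`, a nitrile oxide. It is a chain of C5, N4 and O9, with a triple bond between C5 and N4, a formal plus charge on N4 and a formal minus charge on O9. A chlorine atom stands on C5, and that is the molecule's one substituent.

The two-atom partner is `CO/[CH:2]=[CH:6]/C=O`, an enal. C2 and C6 are joined by a double bond, and each carries one hydrogen. C2 bears a methoxy group, attached through its oxygen. C6 bears an aldehyde group, attached through the carbonyl carbon. As drawn, these two groups stand trans across the double bond.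

In one step, the new bond C5-C2 forms between the chlorine-bearing carbon and the methoxy-bearing carbon, and the new bond O9-C6 forms between the oxygen of the nitrile oxide and the aldehyde-bearing carbon. C5-N4 drops to a double bond, and C2-C6 drops to a single bond. N4 and O9 are bonded in both structures, and their formal charges are gone in the product.

The product is `CO[C@H:2]1[C:5](Cl)=[N:4][O:9][C@@H:6]1C=O`, a dihydroisoxazole. Chlorine stays on C5, the ring carbon next to N4. The methoxy group stays on C2, and the aldehyde group stays on C6, the ring carbon next to O9. C2 and C6 are ring neighbours, each still with one hydrogen, and both are stereocentres as drawn.

40 reactions that we have computed ourselves make up a card of this reaction's class: each, as drawn, a 1,3-dipolar cycloaddition of a nitrile oxide to an alkene, each with a path that joins its two ends; all of them pair a nitrile oxide with an (E)-1,2-disubstituted alkene, come from parent structures in which the group on the nitrile oxide's carbon and the (E) group on the beta carbon of the enal are varied, and have 9 to 11 non-hydrogen atoms in all. The level is ωB97M-V/def2-TZVP//B3LYP-D3(BJ)/def2-SVP in the gas phase, the energies are electronic, and a barrier counts from the separated molecules. The card's barriers have a median of 11.9 kcal/mol; eight of ten lie between 8.7 kcal/mol and 16.8 kcal/mol. How far such an estimate carries, the members show: left out in turn and given the median of the others, they are missed by 2.6 kcal/mol on the mean; for 45% of them the estimate lies within two kcal/mol. The card's estimate for this reaction, made without it, comes to 11.8 kcal/mol. The calculation gives a barrier of 13.0 kcal/mol. Among the card's barriers this one lies inside the span that holds eight of ten. At 1.2 kcal/mol too low, the estimate's miss is smaller than the card's mean error of 2.6 kcal/mol. At the saddle point, C5-C2 measures 2.07 Å to 2.26 Å in eight of ten of the card's reactions, 2.17 Å by the card's estimate and 2.12 Å in the calculation; O9-C6 measures 2.21 Å to 2.47 Å in eight of ten of the card's reactions, 2.35 Å by the card's estimate and 2.38 Å in the calculation. The saddle point is early, judged by how far the bond changes have come.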